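I start from the drawing: `C(C/[C:5](=[CH:1]/Sc1c(O)nc2ccc(C(F)(F)F)cc2c1-c1c(O)ccc(Cl)c1)[O:9][CH2:2][CH:7]=[CH2:4])CN1CCC(CC1)C>>c1c2nc(O)c(S[C@@H:1]([CH2:4][CH:7]=[CH2:2])[C:5](=[O:9])CCCN3CCC(C)CC3)c(c2cc(C(F)(F)F)c1)-c1c(ccc(c1)Cl)O`. I take the reacting atoms one at a time. C1 carries one hydrogen and a sulfur atom. That sulfur links C1 to a fused two-ring nitrogen heterocycle, which bears a hydroxyl group, a trifluoromethyl group and a chlorinated phenol ring. C5 is double-bonded to C1. C5 also carries O9 and a three-carbon chain that runs to the nitrogen of a methyl-substituted piperidine ring. O9 carries the allyl unit: C2 is the methylene on oxygen, C7 the middle carbon, C4 the terminal methylene, double-bonded to C7.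

Now I compare this with the product. C4-C1 forms as a new bond. C2-O9 breaks. C5-C1 becomes single. O9-C5 turns into a double bond, so C5 is a ketone carbon. C7-C2 turns into a double bond. C4-C7 becomes single. C1 now carries sulfur, hydrogen, C4 and C5.

This is the Claisen rearrangement of an allyl enol ether.

I want reference lengths. The computation yields C2-O9 at 1.43 Å at the start of the path, and C4-C1 measuring 1.54 Å at the path's product end. How long are these two bonds at the saddle point? I find lengths of 2.29 Å for C4-C1 and 1.94 Å for C2-O9 at the saddle.

Next I ask how much bonding each bond carries there. In what comes next, GFN2-xTB supplied the bond orders, of Wiberg's kind. For the new bond I read a bond order of 0.31 for C4-C1 in the transition state, and for the breaking bond a bond order of 0.41 for C2-O9. What about the allyl unit? It shows a bond order of 1.40 for C7-C2 and a bond order of 1.54 for C4-C7. And the atoms around C5? Here I note a bond order of 1.44 for C5-C1 and a bond order of 1.37 for O9-C5.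

Now the energies. The source of the coordinates and energies is OrbMol v2 (a neural network potential). For every energy here, the measure is gas-phase electronic energy, from the minimum on the reactant side, unless noted.

How high is the saddle point? The calculation gives a 26.8 kcal/mol barrier. The path started from a single starting conformer.

Where does the step come out? I write down a reaction energy of -25.0 kcal/mol, between the two end minima. The potential was trained to match ωB97M-V with def2-TZVPD. The energy of the saddle point was lowered by three tenths of a kcal/mol, a correction fitted to DFT on related steps.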